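`C[C@H](c1ccccc1F)[CH:1]=[O+:8][BH-:4](C)C`

H4-C1 has to be made and B4-H4 has to be broken in the labelled reaction `C[C@H](c1ccccc1F)[CH:1]=[O+:8][BH-:4](C)C>>C[C@H](c1ccccc1F)[CH2:1][O:8][B:4](C)C`. As drawn, from left to right, this step is a hydride shift from boron to carbon in the Lewis adduct of a borane and a carbonyl compound. The reactant is a single species, `C[BH-:4](C)[O+:8]=[CH:1][C@H](C)c1ccccc1F`, and the reacting atoms lie along one chain: H4 on B4, B4 on O8, O8 on C1. As drawn, B4 carries four substituents, namely H4, O8 and two methyl groups, and it bears the formal negative charge. O8 has two neighbours, B4 and C1, and it bears the formal positive charge. The two formal charges cancel, and the species is neutral overall. C1 is joined to O8 by a double bond and carries one further hydrogen atom beside its link to the carbon chain. That neighbouring carbon is a stereocentre, and it bears a methyl group, a hydrogen atom and an ortho-fluorophenyl ring. None of its bonds changes, and its drawn configuration stands unchanged from reactant to product. B4 and C1 are not bonded to each other as drawn: O8 stands between them on both sides of the reaction. H4 therefore leaves one end of the chain B4-O8-C1 and arrives at the other end. The C1-O8 bond drops to a single bond, and B4-O8 is drawn as a single bond on both sides. In the product, `C[B:4](C)[O:8][CH2:1][C@H](C)c1ccccc1F`, the new H4-C1 bond gives C1 two hydrogen atoms, B4 bears three substituents and no formal charge, and O8, also uncharged, links C1 to B4. In this class one molecule passes through the saddle point; level, geometries and harmonic frequencies: B3LYP-D3(BJ)/def2-SVP, gas phase; both barriers count from the reactant at its lowest located minimum. The energy that vibrations keep at absolute zero, the zero-point energy, differs between starting point and saddle point: that difference is added. 11.9 kcal/mol in electronic energy, 11.0 kcal/mol with zero-point energy: a correction of -0.9 kcal/mol. 177 reactions of the class are counted: their median correction is -0.9 kcal/mol, and four of five run from -1.2 kcal/mol to -0.7 kcal/mol. What to try on a further reaction of the class: take off 0.9 kcal/mol, allow a margin of 0.3 kcal/mol; at least four cases in five stayed inside that. 11.9 kcal/mol less 0.9 kcal/mol leaves 11.0 kcal/mol; computed: 11.0 kcal/mol; the gap, 0.0 kcal/mol, lies inside the margin.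

How often such an estimate holds was counted on some computed cases of the class; for further cases it may hold less often.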